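`FC(F)(F)[C:6]#[N+:2][S-:4].C[C:1](C)=[N:9]CC#N`

Which bonds have to be made and broken at C6, N2, S4, C1 and N9 when you read this reaction from left to right: `FC(F)(F)[C:6]#[N+:2][S-:4].C[C:1](C)=[N:9]CC#N>>C[C:1]1(C)[C:6](C(F)(F)F)=[N:2][S:4][N:9]1CC#N`? As drawn, from left to right, this step is a 1,3-dipolar cycloaddition of a nitrile sulfide to an imine. This way round is one of two ways in which these two partners could add; calculation alone does not settle which way such partners take in an experiment.

Start with the left-hand partner, `FC(F)(F)[C:6]#[N+:2][S-:4]`. You see three reacting atoms in a row: C6 is triple-bonded to N2, N2 carries a formal positive charge, S4 carries a formal negative charge, and C6 bears a trifluoromethyl group. What about the other partner, `C[C:1](C)=[N:9]CC#N`? Here C1 is double-bonded to N9, C1 bears two methyl groups, and N9 bears a methylene group whose far end is a cyano group. And the right-hand side? You have one neutral molecule, `C[C:1]1(C)[C:6](C(F)(F)F)=[N:2][S:4][N:9]1CC#N`, built around a five-membered ring. Which bonds are new? C6-C1 forms, and S4-N9 forms. Which are gone? As drawn, none breaks outright. C6-N2, triple on the left, is a double bond in the product, and C1-N9 drops to a single bond. What do you find at the heteroatoms now? N9 has three single bonds, to C1, to S4 and to its methylene group, S4 is bonded to both N2 and N9, and neither N2 nor S4 carries a formal charge.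

The energies are electronic, in the gas phase; the geometries come from B3LYP-D3(BJ)/def2-SVP and stay the same at both levels; by reaction energy is meant the difference between the separate, relaxed molecules of the two sides. At B3LYP-D3(BJ)/def2-SVP this step's reaction energy is -35.8 kcal/mol; at B3LYP-D3(BJ)/def2-TZVP it is -31.7 kcal/mol, a shift of +4.1 kcal/mol. Within the class, over 69 counted steps, the median shift is +5.1 kcal/mol, with eight of ten between +3.6 kcal/mol and +6.6 kcal/mol; not among those counted, this step lies inside that span. For a further step of this class, its reaction energy at B3LYP-D3(BJ)/def2-SVP plus 5.1 kcal/mol stands for the one at B3LYP-D3(BJ)/def2-TZVP, give or take 1.5 kcal/mol (how far that span reaches from its median); such a margin covers the move from one level to the other and says nothing of the error left at the second. Worked on this step, -35.8 kcal/mol plus 5.1 kcal/mol makes -30.7 kcal/mol, against -31.7 kcal/mol at B3LYP-D3(BJ)/def2-TZVP; the two values lie 1.0 kcal/mol apart, inside the margin. On the same geometries the more reliable ωB97M-V/def2-TZVP gives this step a reaction energy of -45.0 kcal/mol.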